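In `O=[C:5]=[C:9](F)F`, C9 carries two fluorine atoms and a double bond to C5, and C5 carries the oxygen atom. In `CN(C)C(=O)C[C:7]#[CH:1]`, the terminal carbon C1 carries a hydrogen atom, and C7 carries a methylene group that links the triple bond to the dimethylamide group. The step as drawn is `O=[C:5]=[C:9](F)F.CN(C)C(=O)C[C:7]#[CH:1]>>CN(C)C(=O)C[C:7]1=[CH:1][C:9](F)(F)[C:5]1=O`. As drawn, from left to right, this step is a [2+2] cycloaddition of a ketene with an alkyne to a cyclobutenone. Two bonds form, C9-C1 and C5-C7, and a four-membered ring closes through C1, C7, C5 and C9. C9-C5 drops to a single bond, and C7-C1 is drawn as a triple bond on the left and as a double bond on the right.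

The saddle point and the minima on both sides were optimised at B3LYP-D3(BJ)/def2-SVP in gas phase, and every other level here is a single point on those structures. What does it cost to reach this saddle point, what does the whole step release, and how far do these numbers differ from one level to the next? Unless the sentence names something else, read every energy as electronic energy at B3LYP-D3(BJ)/def2-SVP in the gas phase and every barrier as measured from the separated molecules. At the saddle point, the calculation finds a 2.2 kcal/mol barrier at B3LYP-D3(BJ)/def2-SVP in the gas phase, in electronic energy, above the separated molecules. For the whole step, the corresponding figure is a -75.1 kcal/mol reaction energy at B3LYP-D3(BJ)/def2-SVP in the gas phase, in electronic energy, between the separate, relaxed molecules of the two sides.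

The next level exchanges the basis set. What does that exchange do to the barrier? In electronic energy in the gas phase, the change from B3LYP-D3(BJ)/def2-SVP to B3LYP-D3(BJ)/6-31G(d)//B3LYP-D3(BJ)/def2-SVP lowers the barrier, counted from the separated molecules, by 1.6 kcal/mol. The same saddle point carries a 0.6 kcal/mol barrier at B3LYP-D3(BJ)/6-31G(d)//B3LYP-D3(BJ)/def2-SVP in the gas phase, in electronic energy, above the separated molecules and a 6.8 kcal/mol barrier at B3LYP-D3(BJ)/6-31G(d)//B3LYP-D3(BJ)/def2-SVP in the gas phase, in electronic energy, above the complex of the two partners. The depth of the complex is no sharp number here: in a double-zeta basis close partners borrow each other's basis functions, and that lowers both the complex and the transition state by a few kcal/mol against the separated molecules. The whole step comes out with a -77.5 kcal/mol reaction energy at B3LYP-D3(BJ)/6-31G(d)//B3LYP-D3(BJ)/def2-SVP in the gas phase, in electronic energy, between the separate, relaxed molecules of the two sides.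

The third level in the series has another functional and another basis set, and it too is applied to the same structures. What does the saddle point cost there? On the same geometries, the calculation gives a 6.8 kcal/mol barrier at ωB97M-V/def2-TZVP//B3LYP-D3(BJ)/def2-SVP in the gas phase, in electronic energy, above the separated molecules. In electronic energy in the gas phase, the change from B3LYP-D3(BJ)/def2-SVP to ωB97M-V/def2-TZVP//B3LYP-D3(BJ)/def2-SVP raises the barrier, counted from the separated molecules, by 4.6 kcal/mol. For the whole step, those same geometries yield a -74.1 kcal/mol reaction energy at ωB97M-V/def2-TZVP//B3LYP-D3(BJ)/def2-SVP in the gas phase, in electronic energy, between the separate, relaxed molecules of the two sides.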